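`[CH2:4]1[CH:1]([F:7])[CH2:3][CH2:9][N:5]([C:2](=[O:8])N2CC(C2)c2nc(no2)-c2cc(ccc2)Cl)[CH2:6]1`

Look first at the neighbours of the ring you asked about: the carbonyl carbon C2 on N5, with O8 on it and an azetidine nitrogen as its other partner, and the fluorine F7 on C1, across the ring from N5. Beyond that, the azetidine carries an oxadiazole and then a chlorophenyl ring. Here is the molecule: `[CH2:4]1[CH:1]([F:7])[CH2:3][CH2:9][N:5]([C:2](=[O:8])N2CC(C2)c2nc(no2)-c2cc(ccc2)Cl)[CH2:6]1`. The ring runs C6-C4-C1-C3-C9-N5, closing back from N5 onto C6. The step is a piperidine ring passing out of its chair. Nothing forms or breaks here. The ring atoms fold about their bonds and carry their neighbours along. The neural network potential OrbMol v2 provided both energies and geometries. The drawing leaves several things open. Where does F7 point in the chair? Is this chair the lower of the pair? What shape lies on the far side? How deep does the ring pucker along the way? Does the urea around N5 stay flat as the ring folds? What does the passage cost? Take them in order. In the chair, F7 on C1 is axial. Whether this chair is the lower of the two was not computed. The two minima are a chair and a twist-boat. The ring's puckering amplitude moves from 0.55 Å through 0.56 Å at the saddle to 0.75 Å. The departure from flat about C2-N5 measures about 0° at the saddle. The potential was trained to match ωB97M-V in def2-TZVPD. Now for the energies. Barriers count from the starting form, as gas-phase electronic energy. Leaving the chair takes a barrier of 9.4 kcal/mol. The path was traced from a single initial conformer. Counted from the twist-boat, the same saddle point takes 4.4 kcal/mol for the reverse step. The second minimum sits 5.0 kcal/mol above the first. Other ways out of this chair, and the other chair, were not computed.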